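Take this reaction and read the groups at its reacting atoms: `[H]/N=C\[CH:2](C)[CH:7](O)[C-:6]=[NH2+:1]>>[H]/N=C\[CH:2](C)/[C:6]([NH2:1])=[CH:7]\O`. The class of this step gathers steps that start from one molecule, drawn from a public data set and recomputed at one level, in each of which, as here, a carbon-carbon bond forms, a carbon-carbon bond breaks, a carbon-carbon single bond becomes a double bond and a carbon-nitrogen double bond becomes a single bond. For the class it counts which bonds change and which of them share an atom, nothing else in the molecule; no member has more than 9 non-hydrogen atoms.

What sits on C2 in the reactant? You find a methyl group, an imine group and one hydrogen, and the fourth bond of C2 goes to C7. C7 bears a hydroxyl group and one hydrogen, and it stands between C2 and C6. And C6? It carries no hydrogen at all: it has the formal negative charge and a double bond to N1, and N1 has two hydrogens and the formal positive charge. The molecule as a whole is neutral.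

Now, which bonds change? C2-C7 breaks and C2-C6 forms, so the carbon bearing the methyl and imine groups ends up on the neighbouring carbon. C6-N1 drops to a single bond, and C6-C7 rises to a double bond. Is there a ring anywhere? At the saddle point, C2, C6 and C7 form a ring of three atoms, and N1 lies outside it. In the product you see no formal charges: N1 is now the nitrogen of an amino group on C6.

B3LYP-D3(BJ)/def2-SVP, gas phase, for energies, geometries and harmonic frequencies alike; in this class one molecule passes through the saddle point, and both barriers count from the minimum at the reactant end of the path. No vibration is ever at rest; what all of them keep at absolute zero is the zero-point energy, and its change enters the barrier. This step's barrier: 33.8 kcal/mol in electronic energy, 32.0 kcal/mol with zero-point energy; the correction is -1.8 kcal/mol. Four in five of 114 counted steps of the class show a correction from -2.2 kcal/mol to -1.3 kcal/mol, median -1.7 kcal/mol; this step's correction lies inside that range. A margin of 0.5 kcal/mol around the electronic barrier less 1.7 kcal/mol took in at least four in five of these steps: keep it for a further step. Here: 33.8 kcal/mol less 1.7 kcal/mol leaves 32.1 kcal/mol, against 32.0 kcal/mol computed: 0.1 kcal/mol apart, inside the margin.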